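`FC(F)(F)C1(C(F)(F)F)C[C:7](=[S:3])C1.C[C:9](=[O:5])[O:2][OH:10]`

I start with what is drawn. The thiocarbonyl compound is a four-membered carbon ring. One ring carbon bears two trifluoromethyl groups. The ring carbon opposite it is C7, and C7 carries S3 through a double bond. The partner has a methyl group on C9. C9 also holds the carbonyl oxygen O5 and the peroxy oxygen O2, and O2 is bonded to O10, which carries H10.

I write the whole step down: `FC(F)(F)C1(C(F)(F)F)C[C:7](=[S:3])C1.C[C:9](=[O:5])[O:2][OH:10]>>FC(F)(F)C1(C(F)(F)F)C[C:7](=[S:3]=[O:10])C1.C[C:9]([OH:5])=[O:2]`.

As drawn, from left to right, this step is an oxidation of a thiocarbonyl compound at sulfur to a sulfine (a thiocarbonyl oxide) by a peracid.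

I count the drawn changes. Two bonds form and two break: S3-O10 and H10-O5 form, while O10-H10 and O10-O2 break. In the acid fragment, C9-O5 drops to a single bond and O2-C9 rises to a double bond.

Now the forecaster's view of the barrier. The forecaster pictured a concerted transfer of O10 to S3, with H10 moving to O5 in the same transition state. It reasoned that the weak oxygen-oxygen bond and this proton relay should make the transfer easy. It thought the trifluoromethyl groups would raise the barrier slightly. The forecaster judged that a soft, polarizable thiocarbonyl sulfur should keep the barrier low.

The forecaster also weighed the overall energy change. It pictured a weak oxygen-oxygen bond traded for a strong sulfur-oxygen bond. It reasoned that sulfur already doubly bonded to carbon would make a somewhat weaker bond to oxygen. The forecaster concluded that the step should still release a large amount of energy.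

I need energies now. What follows is electronic energy at ωB97M-V/def2-TZVP on geometries from B3LYP-D3(BJ)/def2-SVP in the gas phase, with each barrier counted from the separated molecules, wherever nothing else is named.

The saddle point stands at a 19.1 kcal/mol barrier in electronic energy above the separated molecules at ωB97M-V/def2-TZVP//B3LYP-D3(BJ)/def2-SVP in the gas phase.

The blind forecast of 14.0 kcal/mol for the barrier in electronic energy above the separated molecules at ωB97M-V/def2-TZVP//B3LYP-D3(BJ)/def2-SVP in the gas phase came out 5.1 kcal/mol too low.

I go through the kinds of energy in turn. Vibrations at rest come in next, and I have an 18.3 kcal/mol barrier in electronic energy with zero-point energy above the separated molecules at ωB97M-V/def2-TZVP//B3LYP-D3(BJ)/def2-SVP in the gas phase.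

The enthalpy of activation is the heat that must go in to bring the reactants to the transition state at constant pressure. For this step I write down an 18.5 kcal/mol barrier in enthalpy above the separated molecules at ωB97M-V/def2-TZVP//B3LYP-D3(BJ)/def2-SVP in the gas phase.

Free energy is next, and I note a 28.6 kcal/mol barrier in free energy (harmonic, 1 atm) above the separated molecules at ωB97M-V/def2-TZVP//B3LYP-D3(BJ)/def2-SVP in the gas phase. The treatment of low modes gives a 30.8 kcal/mol barrier in free energy (low modes after Grimme, 1 atm) above the separated molecules at ωB97M-V/def2-TZVP//B3LYP-D3(BJ)/def2-SVP in the gas phase. A change of standard state gives a 26.7 kcal/mol barrier in free energy (harmonic, 1 M) above the separated molecules at ωB97M-V/def2-TZVP//B3LYP-D3(BJ)/def2-SVP in the gas phase. With both treatments in place I get a 28.9 kcal/mol barrier in free energy (low modes after Grimme, 1 M) above the separated molecules at ωB97M-V/def2-TZVP//B3LYP-D3(BJ)/def2-SVP in the gas phase.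

Now the zero of the count. The two partners can also start as a pair in contact. That start gives a 23.9 kcal/mol barrier in electronic energy above the complex of the two partners at ωB97M-V/def2-TZVP//B3LYP-D3(BJ)/def2-SVP in the gas phase. For free energy I get a 24.6 kcal/mol barrier in free energy (harmonic, 1 M) above the complex of the two partners at ωB97M-V/def2-TZVP//B3LYP-D3(BJ)/def2-SVP in the gas phase. Counted from the complex of the two partners the barrier in electronic energy at B3LYP-D3(BJ)/def2-SVP in the gas phase is 7.3 kcal/mol higher than counted from the separated molecules. The depth of the complex is no sharp number here: in a double-zeta basis close partners borrow each other's basis functions, and that lowers both the complex and the transition state by a few kcal/mol against the separated molecules.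

Last, I look at where the step leads. The step has a reaction energy that comes to -45.2 kcal/mol in electronic energy between the separate, relaxed molecules of the two sides at ωB97M-V/def2-TZVP//B3LYP-D3(BJ)/def2-SVP in the gas phase.

The blind forecast of -38.0 kcal/mol for the reaction energy in electronic energy between the separate, relaxed molecules of the two sides at ωB97M-V/def2-TZVP//B3LYP-D3(BJ)/def2-SVP in the gas phase came out 7.2 kcal/mol too high.

The path has a reaction energy that comes to -52.8 kcal/mol in electronic energy between the minima at the two ends of the path at ωB97M-V/def2-TZVP//B3LYP-D3(BJ)/def2-SVP in the gas phase.

I also note a reaction energy that comes to -43.9 kcal/mol in electronic energy between the minima at the two ends of the path at B3LYP-D3(BJ)/def2-SVP in the gas phase.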